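Which bonds have to be made and broken in `[CH:5]#[CH:7].C[Si](C)(C)C[S:1][OH:6]>>C[Si](C)(C)C[S@@:1]([CH:7]=[CH2:5])=[O:6]`? You need C5-H6 and C7-S1 to form, and O6-H6 to break. As drawn, from left to right, this step is a syn addition of a sulfenic acid to an alkyne over five centres, giving the vinyl sulfoxide. What are the two molecules? The alkyne `[CH:5]#[CH:7]` is acetylene itself: C5 and C7 each carry one hydrogen and are joined by a triple bond. The sulfenic acid `C[Si](C)(C)C[S:1][OH:6]` has a sulfur, S1, with two single bonds: one to O6, which carries H6, and one to a methylene carbon bearing a trimethylsilyl group. What is new in the vinyl sulfoxide `[CH2:5]=[CH:7][S@@:1](=[O:6])C[Si](C)(C)C`? C5 is a methylene end that bears the former H6, C7 bears S1 and one hydrogen, C5-C7 is a double bond, and S1 is doubly bonded to O6. The two barriers are taken from the separated molecules; one level serves throughout, B3LYP-D3(BJ)/def2-SVP in the gas phase, for geometries and harmonic frequencies too; in this class two molecules meet at the saddle point. To the electronic barrier is added the change in zero-point energy, the energy that a molecule's vibrations keep even at absolute zero. This step has an electronic barrier of 6.3 kcal/mol; with zero-point energy it stands at 5.5 kcal/mol: a correction of -0.8 kcal/mol. -1.3 kcal/mol is the median correction over 338 of the class's steps, and -1.6 kcal/mol to -0.7 kcal/mol holds four in five of them; the step told here lies inside that range. A margin of 0.6 kcal/mol around the electronic barrier less 1.3 kcal/mol took in at least four in five of these steps: keep it for a further step. Here: 5.0 kcal/mol with the median correction, 5.5 kcal/mol by the calculation: 0.5 kcal/mol apart, inside the margin.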